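`C[Si](C)(C)[N:7]=[N+:3]=[N-:4].NC(=O)[CH:9]=[CH2:5]`

At the saddle point the reacting atoms N7, N3, N4, C9 and C5 form a ring of five atoms, with the amide carbonyl group s-cis to the reacting C5-C9 double bond. Three of them come from the silyl azide `C[Si](C)(C)[N:7]=[N+:3]=[N-:4]`, in which N7 carries the trimethylsilyl group, N3 is the central nitrogen with the formal positive charge and N4 is the terminal nitrogen with the formal negative charge. The other two come from the alkene `NC(=O)[CH:9]=[CH2:5]`, in which C9 carries the primary amide group and C5 is the methylene end. The drawn structures fix what has to happen. N7-C5 forms and N4-C9 forms, so the silylated nitrogen is joined to the methylene carbon and the terminal nitrogen to the carbon that bears the amide group. In the same step C5-C9 drops to a single bond and N7-N3 drops to a single bond, while a double bond between N3 and N4 remains in the product `C[Si](C)(C)[N:7]1[N:3]=[N:4][C@@H:9](C(N)=O)[CH2:5]1`. That product is a five-membered heterocycle with three adjacent nitrogen atoms and one stereocentre at C9.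

The saddle point and the minima on both sides were optimised at B3LYP-D3(BJ)/def2-SVP, and every other level enters as a single point on those structures. How high is the barrier at the level of the geometries? By how much does the number differ at each of the other levels? On the convention, what follows is electronic energy at B3LYP-D3(BJ)/def2-SVP in the gas phase wherever nothing else is named, with each barrier counted from the separated molecules.

The shifts are taken one level after another, beginning with the level whose name differs from the geometry's own in the dispersion term alone. In the calculation, going from B3LYP-D3(BJ)/def2-SVP to B3LYP/def2-SVP//B3LYP-D3(BJ)/def2-SVP, in electronic energy in the gas phase, raises the barrier, counted from the separated molecules, by 8.5 kcal/mol. Two further levels keep the name of the functional and exchange the basis set. For one of them, going from B3LYP-D3(BJ)/def2-SVP to B3LYP-D3(BJ)/6-31G(d)//B3LYP-D3(BJ)/def2-SVP, in electronic energy in the gas phase, lowers the barrier, counted from the separated molecules, by 1.3 kcal/mol. For the other, going from B3LYP-D3(BJ)/def2-SVP to B3LYP-D3(BJ)/def2-TZVP//B3LYP-D3(BJ)/def2-SVP, in electronic energy in the gas phase, raises the barrier, counted from the separated molecules, by 4.8 kcal/mol. Two levels with other functionals remain. Here going from B3LYP-D3(BJ)/def2-SVP to M06-2X/6-31G(d)//B3LYP-D3(BJ)/def2-SVP, in electronic energy in the gas phase, raises the barrier, counted from the separated molecules, by 2.3 kcal/mol. Finally, going from B3LYP-D3(BJ)/def2-SVP to ωB97X-D/def2-SVP//B3LYP-D3(BJ)/def2-SVP, in electronic energy in the gas phase, raises the barrier, counted from the separated molecules, by 3.9 kcal/mol.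

With the shifts in hand, the barriers themselves can be set side by side in the same order of levels. As computed for this one saddle point, the barrier in electronic energy above the separated molecules in the gas phase, always with the saddle point and the minima on both sides as optimised at B3LYP-D3(BJ)/def2-SVP, comes to 11.0 kcal/mol at B3LYP-D3(BJ)/def2-SVP, 19.5 kcal/mol at B3LYP/def2-SVP, 9.7 kcal/mol at B3LYP-D3(BJ)/6-31G(d), 15.8 kcal/mol at B3LYP-D3(BJ)/def2-TZVP, 13.3 kcal/mol at M06-2X/6-31G(d) and 14.9 kcal/mol at ωB97X-D/def2-SVP.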